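Before any number, what sits on or next to the reacting atoms? The drawing has to answer that: `Br[C:4]([CH:2]=[CH2:5])=[CH2:8].C/[N:9]=[CH:6]/c1cccc([N+](=O)[O-])c1>>C[N:9]1[CH2:5][CH:2]=[C:4](Br)[CH2:8][C@@H:6]1c1cccc([N+](=O)[O-])c1`. C5 and C8 are methylene ends, and the bromine stands on C4, which is bonded to both C8 and C2. N9 carries a methyl group, and C6 carries a hydrogen and a benzene ring with a nitro group. As drawn, from left to right, this step is a hetero-Diels-Alder reaction of a diene with a heterodienophile. Two bonds form, C8-C6 and C5-N9. C4-C2 rises to a double bond, while C8-C4, C2-C5 and C6-N9 each drop to a single bond. In the transition state the reacting atoms form a ring of six atoms, on an endo path.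

What would one expect from these structures alone? The forecaster reasoned that a neutral imine with a methyl group on N9 would be only a mildly activated partner. It reasoned that the nitro group would help somewhat. It thought the bromine on C4 would mostly leave the approach unhindered. It argued that an imine should demand a barrier above that of the matching alkene case. The forecaster expected a moderately large release of energy, since two pi bonds would become two sigma bonds.

What has to be fixed before a height can be quoted? Unless something else is named, an energy here is an electronic energy at ωB97M-V/def2-TZVP on geometries from B3LYP-D3(BJ)/def2-SVP in the gas phase and a barrier is counted from the separated molecules. On those terms the climb comes out as a 22.1 kcal/mol barrier in electronic energy above the separated molecules at ωB97M-V/def2-TZVP//B3LYP-D3(BJ)/def2-SVP in the gas phase. The blind forecast of 27.0 kcal/mol for the barrier in electronic energy above the separated molecules at ωB97M-V/def2-TZVP//B3LYP-D3(BJ)/def2-SVP in the gas phase lies 4.9 kcal/mol over the calculated value.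

Is bare electronic energy enough, though? Including vibration at its ground level, the calculation has a 23.8 kcal/mol barrier in electronic energy with zero-point energy above the separated molecules at ωB97M-V/def2-TZVP//B3LYP-D3(BJ)/def2-SVP in the gas phase. The next kind of energy brings a 23.1 kcal/mol barrier in enthalpy above the separated molecules at ωB97M-V/def2-TZVP//B3LYP-D3(BJ)/def2-SVP in the gas phase.

What does a rate actually need? The free energy of activation is the free-energy gap between the saddle point and its starting point, the quantity that enters a rate constant. The first such number is a 37.9 kcal/mol barrier in free energy (harmonic, 1 atm) above the separated molecules at ωB97M-V/def2-TZVP//B3LYP-D3(BJ)/def2-SVP in the gas phase. A change of standard state brings a 36.0 kcal/mol barrier in free energy (harmonic, 1 M) above the separated molecules at ωB97M-V/def2-TZVP//B3LYP-D3(BJ)/def2-SVP in the gas phase. Handling the soft vibrations differently yields a 38.8 kcal/mol barrier in free energy (low modes after Grimme, 1 atm) above the separated molecules at ωB97M-V/def2-TZVP//B3LYP-D3(BJ)/def2-SVP in the gas phase. With both choices made, the figure is a 36.9 kcal/mol barrier in free energy (low modes after Grimme, 1 M) above the separated molecules at ωB97M-V/def2-TZVP//B3LYP-D3(BJ)/def2-SVP in the gas phase.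

From where does the count start? The two molecules can also meet in a complex, the minimum at the reactant end of the path. Starting there, the calculation arrives at a 25.0 kcal/mol barrier in electronic energy above the complex of the two partners at ωB97M-V/def2-TZVP//B3LYP-D3(BJ)/def2-SVP in the gas phase. The same start yields a 28.2 kcal/mol barrier in free energy (low modes after Grimme, 1 M) above the complex of the two partners at ωB97M-V/def2-TZVP//B3LYP-D3(BJ)/def2-SVP in the gas phase. Counted from the complex of the two partners the barrier in electronic energy at B3LYP-D3(BJ)/def2-SVP in the gas phase is 5.3 kcal/mol higher than counted from the separated molecules. Keep basis-set superposition in mind: with a double-zeta basis, partners that sit close use each other's basis functions, so the complex and the saddle point both come out a few kcal/mol too low relative to the separated molecules.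

Where does the step lead? The path ends with a reaction energy of -25.0 kcal/mol in electronic energy between the minima at the two ends of the path at ωB97M-V/def2-TZVP//B3LYP-D3(BJ)/def2-SVP in the gas phase. The geometry method has a reaction energy of -22.5 kcal/mol in electronic energy between the minima at the two ends of the path at B3LYP-D3(BJ)/def2-SVP in the gas phase. The two sides show a reaction energy of -33.6 kcal/mol in electronic energy between the separate, relaxed molecules of the two sides at ωB97M-V/def2-TZVP//B3LYP-D3(BJ)/def2-SVP in the gas phase. The blind forecast of -33.0 kcal/mol for the reaction energy in electronic energy between the separate, relaxed molecules of the two sides at ωB97M-V/def2-TZVP//B3LYP-D3(BJ)/def2-SVP in the gas phase lies 0.6 kcal/mol over the calculated value and counts as a hit.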